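Start with what is drawn and ask what it settles. One molecule, `[CH2:6]=[N+:4]=[N-:3]`, has three reacting atoms in a row: C6 is a methylene end bonded to N4, N4 is the central nitrogen, and N3 is the terminal one. The other molecule, `CO/[CH:7]=[CH:8]/[N+](=O)[O-]`, has a double bond between C7 and C8. C7 carries the methoxy group through its oxygen, and C8 carries the nitro group. Each alkene carbon thus bears one substituent and one hydrogen.

What can the two ends of the first molecule do with the two alkene carbons? Two pairings are possible. On the path named nitro-bearing carbon at carbon, C6-C8 forms and N3-C7 forms: `[CH2:6]=[N+:4]=[N-:3].CO/[CH:7]=[CH:8]/[N+](=O)[O-]>>CO[C@@H:7]1[N:3]=[N:4][CH2:6][C@H:8]1[N+](=O)[O-]`. On the path named nitro-bearing carbon at nitrogen, C6-C7 forms and N3-C8 forms: `[CH2:6]=[N+:4]=[N-:3].CO/[CH:7]=[CH:8]/[N+](=O)[O-]>>CO[C@H:7]1[CH2:6][N:4]=[N:3][C@@H:8]1[N+](=O)[O-]`. Each product is a ring of five atoms. On either path C7-C8 drops to a single bond, and C6-N4 drops to a single bond. The drawings name the two pairings and stop there.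

Which pairing comes with the smaller barrier, and by how much? A forecaster had only the structures to go on. The forecaster reasoned that the reactive electron density of the dipole would sit mainly on C6. It reasoned that the nitro group would make C7 the electrophilic site. It expected the lone pair of the methoxy group to feed density toward C8. The forecaster expected that C6 would seek C7 and that N3 would close onto C8. The forecaster argued that the other pairing would be a mismatch at both ends. The forecaster expected that the nitro-bearing carbon at nitrogen path would have the lower barrier. It reasoned that two strong groups acting in concert would set the two barriers clearly apart.

Heights need a convention: the level is ωB97M-V/def2-TZVP//B3LYP-D3(BJ)/def2-SVP in the gas phase and the energies are given in electronic energy, unless something else is named; a barrier is counted from the separated molecules. On the order of the two barriers, the blind forecast that the nitro-bearing carbon at nitrogen path would have the lower barrier holds: the barrier in electronic energy above the separated molecules at ωB97M-V/def2-TZVP//B3LYP-D3(BJ)/def2-SVP in the gas phase on the nitro-bearing carbon at nitrogen path, 14.4 kcal/mol, is lower than that on the nitro-bearing carbon at carbon path, 16.8 kcal/mol. The blind forecast of 5.0 kcal/mol for the gap by which the nitro-bearing carbon at nitrogen path would lie below the other, both barriers taken in electronic energy above the separated molecules at ωB97M-V/def2-TZVP//B3LYP-D3(BJ)/def2-SVP in the gas phase, came out 2.6 kcal/mol too large.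

Two heights alone leave the structures unseen, so what do the saddle points look like? At each transition state the reacting atoms form a ring of five atoms. One saddle point shows lengths of 2.19 Å for C6-C8 and 2.22 Å for N3-C7 at the transition state of the nitro-bearing carbon at carbon path. The other shows lengths of 2.03 Å for C6-C7 and 2.46 Å for N3-C8 at the transition state of the nitro-bearing carbon at nitrogen path.

Distances are only part of the answer. Bond orders are Wiberg bond orders in the IAO basis, at B3LYP-D3(BJ)/def2-SVP. How far has each forming bond travelled? C6-C8 has covered 36% of the way to its product bond order at the transition state of the nitro-bearing carbon at carbon path, and N3-C7 has covered 34% of the way to its product bond order. On the rival path, C6-C7 has covered 48% of the way to its product bond order at the transition state of the nitro-bearing carbon at nitrogen path, and N3-C8 has covered 23% of the way to its product bond order.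

Now the two paths side by side. The barrier in electronic energy above the separated molecules at ωB97M-V/def2-TZVP//B3LYP-D3(BJ)/def2-SVP in the gas phase of the nitro-bearing carbon at carbon path lies 2.4 kcal/mol above that of the nitro-bearing carbon at nitrogen path. Judged on these barriers, the nitro-bearing carbon at nitrogen path is favoured over the nitro-bearing carbon at carbon path, of the paths computed.

What separates the two saddle points? Begin with the balance between the two forming bonds inside each one. At the transition state of the nitro-bearing carbon at carbon path, C6-C8 and N3-C7 are about equally far along. At the transition state of the nitro-bearing carbon at nitrogen path, N3-C8 is less advanced than C6-C7. And where do the saddle points stand on the way from the reactants to the rings? The transition state is early in both paths.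

Two checks remain for a reader who trusts nothing unasked. What about the rings themselves? For the product side, the reaction energy in electronic energy between the separate, relaxed molecules of the two sides at ωB97M-V/def2-TZVP//B3LYP-D3(BJ)/def2-SVP in the gas phase on the nitro-bearing carbon at nitrogen path, -31.5 kcal/mol, is higher than that on the nitro-bearing carbon at carbon path, -35.1 kcal/mol. And how far does the barrier picture hang on the method? With the method used for the geometries, the barrier in electronic energy above the separated molecules at B3LYP-D3(BJ)/def2-SVP in the gas phase on the nitro-bearing carbon at carbon path, 13.7 kcal/mol, is higher than that on the nitro-bearing carbon at nitrogen path, 11.6 kcal/mol.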